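`C[C@H:9]1[CH2:8][CH:1]=[N:2]1>>C/[CH:9]=[N:2]\[CH:1]=[CH2:8]`

`Fc1ccc([C@@H:9]2[CH2:8][CH:1]=[N:2]2)cc1>>Fc1ccc(/[CH:9]=[N:2]\[CH:1]=[CH2:8])cc1`

Taken from left to right as drawn, the one reaction is a four-electron ring opening of a 1-azetine and so is the other.

Note to self: start with the shared core of the methyl member and the 4-fluorophenyl member. On the left-hand side, each has a four-membered ring of one nitrogen and three carbons, with the atoms linked in the order C1, N2, C9, C8 and back to C1. The ring double bond lies between C1 and N2. On the right-hand side, each has an open chain running C8, C1, N2, C9, with no ring left.

The bond changes are the same in both members. C8-C9 breaks. C8-C1 rises to a double bond. N2-C9 rises to a double bond. C1-N2 drops to a single bond.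

One group differs: a methyl group in the methyl member, a 4-fluorophenyl group in the 4-fluorophenyl member. On both sides it is bonded directly to C9, an atom whose bonds change. On the left, C9 is the ring carbon between N2 and C8. On the right, C9 is the chain-end carbon double-bonded to N2. The fluorine of the 4-fluorophenyl group stands para to the attachment to C9, neither on nor next to an atom whose bonds change.

One definition serves both members: right-hand side less left-hand side, taken between the reactant and the product, each at its lowest located minimum; the same structures, those optimised in the gas phase, are used in both media; reaction energies are ranked with their signs, the more negative being the lower, and not ranked at 1.0 kcal/mol or less apart; what is compared throughout is the electronic reaction energy at B3LYP-D3(BJ)/def2-SVP.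

The methyl member's reaction energy in the gas phase amounts to -7.4 kcal/mol, the 4-fluorophenyl member's to -9.3 kcal/mol; the difference comes to 1.9 kcal/mol, and the lower value belongs to the 4-fluorophenyl member.

For the reaction energy in a conductor-like polarizable continuum model of toluene the calculation returns -7.3 kcal/mol for the methyl member and -9.0 kcal/mol for the 4-fluorophenyl member; the difference comes to 1.7 kcal/mol, and the lower value belongs to the 4-fluorophenyl member.

The difference, the 4-fluorophenyl member's reaction energy less the methyl member's, is what a formal exchange would cost or give: the 4-fluorophenyl member's reaction forwards together with the methyl member's backwards.

Putting the conductor-like model of toluene in place of the gas phase shifts the methyl member's reaction energy by +0.1 kcal/mol and the 4-fluorophenyl member's by +0.3 kcal/mol; the difference was -1.9 kcal/mol and becomes -1.7 kcal/mol: a change of 0.2 kcal/mol.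

Within the class (313 counted pairs from 264 reactions), this change of medium shifts a reaction energy by 0.5 kcal/mol and the difference within a pair by 0.2 kcal/mol, median sizes; in eight pairs out of ten the difference changes by at most 0.5 kcal/mol; 232 pairs can be ranked in the gas phase, and in the conductor-like model of toluene the ranking is unchanged in 225, reversed in none and lost, as too close, in 7; that count includes this pair.

For one more pair from the class, the difference in the gas phase serves as the estimate in the conductor-like model of toluene, to within 0.5 kcal/mol eight times out of ten; the lower member stays the lower in 225 of 232 pairs that can be ranked; for a single reaction energy the median shift is 0.5 kcal/mol, two times the difference's 0.2 kcal/mol or more; what is measured is the change of medium, not the error of the continuum model.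

Carried over unchanged, this pair's difference would be off by 0.2 kcal/mol, within the 0.5 kcal/mol allowed; the 4-fluorophenyl member stays the lower member, in the gas phase and in the conductor-like model of toluene.

How often such an estimate holds was counted on some computed cases of the class; for further cases it may hold less often.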